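In `C[CH:3]=[N+:5]=[N-:7].Brc1ccc(C[C:8]#[CH:6])cc1>>C[C@H:3]1[N:5]=[N:7][C:8](Cc2ccc(Br)cc2)=[CH:6]1`, C3 of the diazo unit carries a methyl group and one hydrogen. The alkyne carbon C6 carries hydrogen, and C8 carries a methylene group that links it to a benzene ring with a bromine atom. Two bonds form, C3-C6 and N7-C8. The product `C[C@@H:3]1[CH:6]=[C:8](Cc2ccc(Br)cc2)[N:7]=[N:5]1` holds a ring of five atoms. C3-N5 drops to a single bond, and C6-C8 drops to a double bond. The step drawn here, read from left to right, is a 1,3-dipolar cycloaddition of a diazo compound to an alkyne.

The forecaster reasoned that the alkyne lacked an electron-withdrawing group to activate it. It expected the barrier of an unactivated addition, somewhat lowered by a methyl group that would make the dipole more nucleophilic. The forecaster reasoned that two pi bonds would be traded for two new sigma bonds, and it expected the absence of extra stabilisation in the product ring to limit the energy released.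

The setting, unless another is named: electronic energy, ωB97M-V/def2-TZVP//B3LYP-D3(BJ)/def2-SVP, the gas phase, with a barrier measured from the separated molecules. The calculation finds a barrier that comes to 14.1 kcal/mol in electronic energy above the separated molecules at ωB97M-V/def2-TZVP//B3LYP-D3(BJ)/def2-SVP in the gas phase. On the height of the climb, the blind forecast of 17.0 kcal/mol for the barrier in electronic energy above the separated molecules at ωB97M-V/def2-TZVP//B3LYP-D3(BJ)/def2-SVP in the gas phase came out 2.9 kcal/mol too high.

Zero-point energy is the vibrational energy that a molecule keeps even at absolute zero. With that term included, the saddle point stands at a barrier that comes to 15.1 kcal/mol in electronic energy with zero-point energy above the separated molecules at ωB97M-V/def2-TZVP//B3LYP-D3(BJ)/def2-SVP in the gas phase. Enthalpy brings a barrier that comes to 14.6 kcal/mol in enthalpy above the separated molecules at ωB97M-V/def2-TZVP//B3LYP-D3(BJ)/def2-SVP in the gas phase. Free energy, in its harmonic form, brings a barrier that comes to 27.3 kcal/mol in free energy (harmonic, 1 atm) above the separated molecules at ωB97M-V/def2-TZVP//B3LYP-D3(BJ)/def2-SVP in the gas phase. The treatment of the low modes after Grimme leads to a barrier that comes to 28.2 kcal/mol in free energy (low modes after Grimme, 1 atm) above the separated molecules at ωB97M-V/def2-TZVP//B3LYP-D3(BJ)/def2-SVP in the gas phase. A change of standard state in the harmonic treatment yields a barrier that comes to 25.4 kcal/mol in free energy (harmonic, 1 M) above the separated molecules at ωB97M-V/def2-TZVP//B3LYP-D3(BJ)/def2-SVP in the gas phase. That same standard state, with the low modes after Grimme, yields a barrier that comes to 26.3 kcal/mol in free energy (low modes after Grimme, 1 M) above the separated molecules at ωB97M-V/def2-TZVP//B3LYP-D3(BJ)/def2-SVP in the gas phase.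

The next variable is the method, while the structures stay as they are. On the geometries optimised at B3LYP-D3(BJ)/def2-SVP, the saddle point's and those of the minima on both sides, the barrier in electronic energy above the separated molecules in the gas phase comes to 10.9 kcal/mol at B3LYP-D3(BJ)/def2-SVP, 12.9 kcal/mol at B3LYP-D3(BJ)/def2-TZVP, 15.5 kcal/mol at M06-2X/def2-TZVP, 13.8 kcal/mol at ωB97X-D/def2-SVP and 14.1 kcal/mol at ωB97M-V/def2-TZVP. Each alternative can then be set against the starting point. Going from B3LYP-D3(BJ)/def2-SVP to B3LYP-D3(BJ)/def2-TZVP//B3LYP-D3(BJ)/def2-SVP, in electronic energy in the gas phase, raises the barrier, counted from the separated molecules, by 2.0 kcal/mol. Going from B3LYP-D3(BJ)/def2-SVP to ωB97X-D/def2-SVP//B3LYP-D3(BJ)/def2-SVP, in electronic energy in the gas phase, raises the barrier, counted from the separated molecules, by 2.9 kcal/mol. Going from B3LYP-D3(BJ)/def2-SVP to M06-2X/def2-TZVP//B3LYP-D3(BJ)/def2-SVP, in electronic energy in the gas phase, raises the barrier, counted from the separated molecules, by 4.6 kcal/mol.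

What remains is where the step leads. The path shows a reaction energy that comes to -57.5 kcal/mol in electronic energy between the minima at the two ends of the path at ωB97M-V/def2-TZVP//B3LYP-D3(BJ)/def2-SVP in the gas phase. The geometry's own method shows a reaction energy that comes to -53.6 kcal/mol in electronic energy between the minima at the two ends of the path at B3LYP-D3(BJ)/def2-SVP in the gas phase. The separated species show a reaction energy that comes to -60.5 kcal/mol in electronic energy between the separate, relaxed molecules of the two sides at ωB97M-V/def2-TZVP//B3LYP-D3(BJ)/def2-SVP in the gas phase. The blind forecast of -43.0 kcal/mol for the reaction energy in electronic energy between the separate, relaxed molecules of the two sides at ωB97M-V/def2-TZVP//B3LYP-D3(BJ)/def2-SVP in the gas phase came out 17.5 kcal/mol too high.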